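Which bonds change when this molecule rearranges, and how high is the barrier of the step?

Let us start with what the drawing shows: `O=[CH:8][C:4](O)(O)[C:3](O)=[O:6]>>O=[CH:8][O:6][C:3](O)=[C:4](O)O`. The reactant is a three-carbon chain whose middle atom, C4, carries two hydroxyl groups, and both neighbours of C4 are carbonyl carbons: C8 of an aldehyde group, with one hydrogen and a doubly bonded oxygen, and C3 of a carboxylic acid group, with a hydroxyl group and the doubly bonded oxygen O6.

A carbon-oxygen bond forms, a carbon-carbon bond breaks, a carbon-carbon single bond becomes a double bond and a carbon-oxygen double bond becomes a single bond: this pattern the step shares with the other members of its class, steps that start from one molecule, all from two public data sets, all recomputed at one level. The sorting looks at the changing bonds and at which of them share an atom, at nothing beyond in the molecule; the members hold up to 10 non-hydrogen atoms.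

In this molecule the carbon-oxygen bond that forms is C8-O6, between the aldehyde carbon and the carbonyl oxygen of the acid group. The carbon-carbon bond that breaks is C4-C8, which takes the formyl group off the diol carbon. C4-C3 rises to a double bond, and C3-O6 drops to a single bond. At the saddle point C8, C4, C3 and O6 make up a ring of four atoms. The product is the formate ester of an enol: O6 now bridges C8 and C3, C8 bears its hydrogen and carbonyl oxygen beside O6, C3 bears O6 and a hydroxyl group, and C4 bears two hydroxyl groups, with C3 and C4 joined by the new double bond.

The two barriers told here count from the minimum at the reactant end of the path; in this class one molecule passes through the saddle point; all at B3LYP-D3(BJ)/def2-SVP in the gas phase, the geometries and harmonic frequencies too. No vibration is ever at rest; what all of them keep at absolute zero is the zero-point energy, and its change enters the barrier. This step's barrier is 49.8 kcal/mol in electronic energy and 48.6 kcal/mol with zero-point energy: a correction of -1.2 kcal/mol. In the 244 steps counted for this class the median correction is -2.4 kcal/mol, four in five from -3.3 kcal/mol to -1.3 kcal/mol; this step's correction lies over that range. The rule to carry over: electronic barrier less 2.4 kcal/mol gives the barrier with zero-point energy, within 1.1 kcal/mol for at least four in five counted steps. For this step the median correction gives 47.4 kcal/mol, the computed barrier 48.6 kcal/mol: a gap of 1.2 kcal/mol, outside the margin.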